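Study note, for later. What the forecaster could see: the structures and the bonds that change. What it saw of the calculation: nothing, neither a barrier nor a length.

The step as drawn: `c1c(Nc2cc(ncn2)Nc2ccc(cn2)Cl)[c:4](OCC(F)(F)F)[cH:1][cH:7]c1S(=O)(=O)NC.F[C:3](F)F>>FC(F)(F)CO[C:4]1[C@@H:1]([C:3](F)(F)F)[CH:7]C(S(=O)(NC)=O)=CC=1Nc1cc(ncn1)Nc1ccc(Cl)cn1`.

What happens here is an addition of a small carbon radical to a ring carbon of a six-membered aromatic ring.

Reading the drawing: in the substrate, C1 is a ring carbon bearing one hydrogen, bonded to C4 and C7. C4 carries the trifluoroethoxy group. The trifluoromethyl radical brings C3, and C1-C3 is the one bond that forms. In the product, C1 carries hydrogen and the trifluoromethyl group, and the unpaired electron is drawn on C7.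

The forecaster pictured an electrophilic, strongly pyramidal radical attacking the ring carbon. It reasoned that a fairly strong new carbon-carbon bond should pay for the aromatic ring given up, so the step should be clearly exothermic and the transition state early. The forecaster argued that the ether oxygen would be a weakened donor but would still feed electron density to the neighbouring carbon. The sulfonamide group should withdraw electron density, but the forecaster judged the penalty at C1 to be small. The forecaster reasoned from the barrier for this radical on simple benzene. A polar match with the ring should lower that barrier somewhat, and dispersion attraction from the large substrate should lower the saddle further. The forecaster concluded on a figure for the barrier from those two effects. The forecaster expected an early transition state to keep the forming C1-C3 bond long.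

Now the calculation. For all that comes next, the scale is gas-phase electronic energy, from the separated molecules.

Both geometries and energies come from a neural network potential named OrbMol v2.

Height of the climb: the addition comes with a 3.1 kcal/mol barrier. The path started from one initial conformer.

The blind guess of 2.5 kcal/mol for the barrier turned out 0.6 kcal/mol too low.

Between the two sides, the step comes out with a -19.4 kcal/mol reaction energy between the separated, relaxed molecules of the two sides.

Now the geometry, ring bonds around the attacked carbon to begin with. The ring shows C7-C1 at 1.39 Å at the path's reactant end and a C1-C4 distance of 1.39 Å at the path's start. Next comes a C7-C1 distance of 1.42 Å in the transition structure, with C1-C4 measuring 1.42 Å in the transition structure. Then comes a C7-C1 distance of 1.50 Å at the product end, with C1-C4 at 1.50 Å at the end of the path.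

Last item, the new bond. It shows C1-C3 of length 1.54 Å at the path's end. The saddle point has C1-C3 of length 2.14 Å at the transition state.

The forecast of 2.32 Å for C1-C3 proved 0.18 Å too long. The potential approximates ωB97M-V with def2-TZVPD. To match DFT on similar steps, the energy of the separated reactants was raised by four tenths of a kcal/mol.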